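Look at the left side of `C/[CH:8]=[CH:1]\[CH2:2][SiH3:4]>>C[C@@H:8]([CH:1]=[CH2:2])[SiH3:4]`: a silyl group sits on the methylene carbon C2, the alkene carbon C1 stands next to it, and the far alkene carbon C8 carries a methyl group. On the right side, C8 holds the methyl group, the silyl group and a hydrogen, while C1 and C2 are now the end alkene.

The step drawn here, read from left to right, is a 1,3-silyl shift of an allylsilane.

The silyl group has to move from C2 to C8, so Si4-C2 breaks and Si4-C8 forms. In the same step, C2-C1 rises to a double bond and C1-C8 drops to a single bond. That leaves plain questions for anyone planning around this step. How far is the silicon from each carbon at the transition state? Which of the two silicon-carbon bonds has come further? What happens to the charges? How high is the barrier, and where does the step end?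

Start with the distances. The optimised structure has Si4-C8 at 2.36 Å and Si4-C2 at 2.37 Å at the transition state. For scale, the drawn bonds at the two ends are Si4-C2 measuring 1.90 Å at the reactant end of the path and Si4-C8 measuring 1.91 Å at the product end of the path.

Next, how far has each bond come? The bond orders are of Wiberg's kind, in the IAO basis and the charges are IAO charges, at B3LYP-D3(BJ)/def2-SVP. The transition state has a bond order of 0.24 for Si4-C8 at the transition state and a bond order of 0.26 for Si4-C2. The carbon frame shows a bond order of 1.27 for C2-C1 and a bond order of 1.27 for C1-C8. In terms of progress, Si4-C8 has covered 25% of the way to its product bond order, and Si4-C2 has covered 74% of the way to its product bond order. Si4-C2 is further along than Si4-C8 at the transition state. The step has a synchronicity of 0.50 at the transition state. Where on the path does this point lie? The saddle point is central, and the path has a single stage.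

What about the charges on the moving group and its two carbons? The silicon has 0.63 e on Si4 at the reactant end of the path, then 0.74 e on Si4 at the transition state. The carbon it leaves has -0.51 e on C2 at the reactant end of the path, then -0.45 e on C2 at the transition state. The carbon it joins has -0.14 e on C8 at the reactant end of the path, then -0.26 e on C8 at the transition state.

Now the cost of the step. Energies are given in electronic energy at M06-2X/def2-TZVP//B3LYP-D3(BJ)/def2-SVP in the gas phase, unless something else is named, and a barrier is counted from the minimum at the reactant end of the path. The calculation gives a barrier of 48.6 kcal/mol in electronic energy above the minimum at the reactant end of the path at M06-2X/def2-TZVP//B3LYP-D3(BJ)/def2-SVP in the gas phase. Does a continuum solvent move that number? Going from the gas phase to the SMD (solvation model based on density) continuum model of acetonitrile at B3LYP-D3(BJ)/def2-SVP, in electronic energy, moves the barrier, counted from the reactant at its lowest located minimum, by 0.2 kcal/mol, which counts as about the same.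

And where does the step end? The two ends of the path are separated by a reaction energy in electronic energy between the minima at the two ends of the path at M06-2X/def2-TZVP//B3LYP-D3(BJ)/def2-SVP in the gas phase that comes to 2.4 kcal/mol.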